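`COC(=O)[C@@H]1C[C@@H:5]2[CH:6]=[N:9][C@@:3]1(C)[N:8]=[N:7]2>>COC(=O)[C@@H]1C[CH:5]=[CH:6][N:9]=[C:3]1C.[N:7]#[N:8]`

`CS[C@H]1C[C@H:5]2[CH:6]=[N:9][C@:3]1(C)[N:8]=[N:7]2>>CS[C@H]1C[CH:5]=[CH:6][N:9]=[C:3]1C.[N:7]#[N:8]`

Each of the two reactions drawn here, read from left to right, is a retro-Diels-Alder loss of dinitrogen from the bridged adduct of an azine and an alkene or allene.

In both the methoxycarbonyl member and the methylthio member, the reactant has the same bridged skeleton. Two bridgehead carbons, C3 and C5, are linked by three bridges of two atoms each. The first bridge is a pair of nitrogen atoms joined by a double bond, with N8 on C3 and N7 on C5. The second is C6 and N9, also joined by a double bond, with C6 on C5 and N9 on C3. The third is a saturated pair of carbons: a methylene carbon on C5 and a methine carbon on C3. C3 also carries a methyl group. The same bonds change in both members. C3-N8 and N7-C5 break, and N8-N7 rises to a triple bond. In the ring that stays, C3-N9 rises to a double bond, C5-C6 rises to a double bond, and C6-N9 drops to a single bond. The one group that differs stands on the methine carbon: the methoxycarbonyl member has its ester group there, bonded through the carbonyl carbon, and the methylthio member has its methylthio group there, bonded through sulfur. This carbon is next to C3, an atom that loses a bond, and keeps all of its own bonds. The products are dinitrogen and a six-membered ring holding one nitrogen atom, with the group still on the same carbon.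

The geometries come from the gas phase for both media; the numbers compared are electronic energies at B3LYP-D3(BJ)/def2-SVP; the zero of both barriers is the reactant at its lowest located minimum; at 1.0 kcal/mol or less a gap counts as too close to call.

The methoxycarbonyl member comes to a barrier of 7.2 kcal/mol in the gas phase, the methylthio member to one of 6.0 kcal/mol; between the two lies a gap of 1.2 kcal/mol, the methylthio member being the lower.

In a conductor-like polarizable continuum model of acetonitrile the calculation gives 8.9 kcal/mol for the methoxycarbonyl member and 7.8 kcal/mol for the methylthio member, a gap of 1.1 kcal/mol with the methylthio member as the lower.

The methoxycarbonyl member's barrier moves by +1.7 kcal/mol from the gas phase to the conductor-like model of acetonitrile, the methylthio member's by +1.8 kcal/mol; the gap between the two, counted as the methylthio member's barrier less the methoxycarbonyl member's, changes from -1.2 kcal/mol to -1.1 kcal/mol, by 0.1 kcal/mol.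

Over 416 counted pairs, made of 385 reactions of this class, a gap moves by 0.1 kcal/mol in the median where a barrier moves by 1.7 kcal/mol (sizes alone), and by 0.3 kcal/mol or less in eight pairs of ten; the order that is called in the gas phase, in 71 pairs, stands in the conductor-like model of acetonitrile in 44, is turned round in none and is too close to call in 27; this pair is one of those counted.

With a further pair of the class in view, the estimate of the gap in the conductor-like model of acetonitrile is the gap in the gas phase, to within 0.3 kcal/mol in eight cases of ten; against a gap's 0.1 kcal/mol, a barrier's own median move is 1.7 kcal/mol: twice as much or more; how true the continuum model is lies outside these numbers.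

This pair's own move of the gap, 0.1 kcal/mol, lies within the 0.3 kcal/mol that covers eight cases of ten; the order of the two holds, with the methylthio member the lower in the gas phase as in the conductor-like model of acetonitrile.

How often such an estimate holds was counted on some computed cases of the class; for further cases it may hold less often.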